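What can be trusted before any number arrives? Only the drawing, so start there: `F/[CH:8]=[CH:2]/CCC/[CH:3]=[CH:7]/[CH:6]=[CH:5]/Cl>>F[C@@H:8]1[C@H:2]2CCC[C@H:3]2[CH:7]=[CH:6][C@H:5]1Cl`. Fluorine sits on C8, which carries a double bond to C2. Chlorine sits on C5, at the end of the chain C3, C7, C6, C5, whose double bonds are drawn between C3 and C7 and between C6 and C5. Three methylene groups link C2 to C3.

As drawn, from left to right, this step is an intramolecular Diels-Alder reaction. What must change? C3-C2 forms and C5-C8 forms. C3-C7 drops to a single bond, C6-C5 drops to a single bond, C2-C8 drops to a single bond, and C7-C6 rises to a double bond. The product as drawn has a six-membered ring through C8, C2, C3, C7, C6 and C5, and a five-membered ring through C2, C3 and the three methylene carbons.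

Any barrier for this step belongs to a level, so which level found the structures? The saddle point and the minima on both sides were optimised at B3LYP-D3(BJ)/def2-SVP, and every other level is a single point on those geometries. The saddle point has the shape called cis: the two rings meet at the reacting bond C3-C2, and the ring fusion is cis.

Two questions stay open. How much does the barrier depend on the level, and how high is it at each one? Here the level is B3LYP-D3(BJ)/def2-SVP in the gas phase, energies are told in electronic energy and a barrier is measured from the reactant at its lowest located minimum, save where something else is named.

What does the dispersion term contribute? At B3LYP-D3(BJ)/def2-SVP, in electronic energy, the D3(BJ) dispersion term lowers the barrier, counted from the reactant at its lowest located minimum, by 7.2 kcal/mol. And what does a change to ωB97M-V/def2-TZVP do? In electronic energy in the gas phase, the change from B3LYP-D3(BJ)/def2-SVP to ωB97M-V/def2-TZVP//B3LYP-D3(BJ)/def2-SVP raises the barrier, counted from the reactant at its lowest located minimum, by 5.3 kcal/mol.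

A shift alone leaves the height unknown, so what are the barriers themselves? With the saddle point and the minima on both sides kept as optimised at B3LYP-D3(BJ)/def2-SVP, the barrier in electronic energy above the reactant at its lowest located minimum in the gas phase comes to 24.7 kcal/mol at B3LYP-D3(BJ)/def2-SVP, 31.9 kcal/mol at B3LYP/def2-SVP and 30.0 kcal/mol at ωB97M-V/def2-TZVP.

A careful reader also asks for the other end of the path, so now the reaction energies, level by level. The calculation gives a reaction energy that comes to -35.9 kcal/mol in electronic energy between the reactant and the product, each at its lowest located minimum at B3LYP-D3(BJ)/def2-SVP in the gas phase. Next stands a reaction energy that comes to -30.1 kcal/mol in electronic energy between the reactant and the product, each at its lowest located minimum at B3LYP/def2-SVP//B3LYP-D3(BJ)/def2-SVP in the gas phase. Last stands a reaction energy that comes to -40.3 kcal/mol in electronic energy between the reactant and the product, each at its lowest located minimum at ωB97M-V/def2-TZVP//B3LYP-D3(BJ)/def2-SVP in the gas phase.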